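`CC(C)(C)[C:2]1=[C:4](C)[CH2:8][S@:7](=O)[O:5][CH2:1]1`

Draw the ring and walk round it: C1, C2, C4, C8, S7, O5 and back to C1, six atoms in all. C1 is a methylene joined to O5, and C8 is a methylene joined to S7. The ring double bond lies between C2 and C4. C2 carries the tert-butyl group, C4 carries a methyl group, and S7 carries a second oxygen outside the ring. The whole change as drawn is `CC(C)(C)[C:2]1=[C:4](C)[CH2:8][S@:7](=O)[O:5][CH2:1]1>>CC(C)(C)[C:2]([C:4](C)=[CH2:8])=[CH2:1].O=[S:7]=[O:5]`. The step drawn here, read from left to right, is a retro-hetero-Diels-Alder loss of sulfur dioxide from a sultine to a diene.

Reading the two sides against each other is plain bookkeeping. Two bonds break, C8-S7 and C1-O5. On the right, C1 and C8 are the methylene ends of the diene, and S7 has left with O5 and its other oxygen as sulfur dioxide. C8-C4 rises to a double bond. C2-C1 rises to a double bond. C4-C2 drops to a single bond. O5-S7 rises to a double bond. The tert-butyl and methyl groups stay on C2 and C4, and no bond to either group changes. S7 is drawn as a stereocentre in the ring, and in sulfur dioxide that centre is gone. The transition state is endo, and in it the reacting atoms form a ring of six atoms.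

With the bookkeeping done, the path itself is what a chemist wants to see. Unless something else is named, an energy here is an electronic energy at B3LYP-D3(BJ)/def2-SVP in the gas phase and a barrier is counted from the minimum at the reactant end of the path. For the bonds, bond orders are Wiberg bond orders in the IAO basis.

Take C8-S7 and C1-O5 as the bonds to watch: 23% into the stretch of the path in which the bonds change, the electronic energy at B3LYP-D3(BJ)/def2-SVP in the gas phase stands at 14.6 kcal/mol above the minimum at the reactant end of the path; C8-S7 is 2.13 Å long (bond order 0.59), C1-O5 is 1.78 Å long (0.63). The path has a single stage. Where does the transition state lie? 38% of the stretch of the path in which the bonds change lies before the transition state. How far have the two breaking bonds moved at that spot? At the transition state the two breaking bonds stand, on average, at 55% of their change in bond order; under 40% counts as early and over 60% as late, so it is central; the per cent of the stretch measures something else, the place on the way. How high is the climb to that spot? The climb comes out as a barrier of 17.7 kcal/mol at B3LYP-D3(BJ)/def2-SVP in the gas phase, in electronic energy, above the minimum at the reactant end of the path. Beside it stands a barrier of 21.8 kcal/mol at ωB97M-V/def2-TZVP//B3LYP-D3(BJ)/def2-SVP in the gas phase, in electronic energy, above the minimum at the reactant end of the path.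

Turn back to C8-S7 and C1-O5 on the other side of the transition state: 99% into the stretch of the path in which the bonds change, the electronic energy at B3LYP-D3(BJ)/def2-SVP in the gas phase stands at 9.5 kcal/mol above the minimum at the reactant end of the path; C8-S7 is 2.73 Å long (bond order 0.11), C1-O5 is 2.73 Å long (0.04). At 99% of that stretch the path is not yet at its end: the energy there lies 5.2 kcal/mol above the minimum at the product end of the path. For the whole step, the calculation gives a 4.3 kcal/mol reaction energy at B3LYP-D3(BJ)/def2-SVP in the gas phase, in electronic energy, between the minima at the two ends of the path.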